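Question: in the rearrangement of `CC(O)NNC=O` to `CC(=O)NNCO`, how high is the barrier, where does the hydroxyl hydrogen stand at the saddle point, and what does the transition state look like?

The forecaster could see the two drawn structures, the list of bonds that change, and the level and medium asked for; it saw no energy, no length and no bond order. With labels the step is `C[CH:8](NN[CH:6]=[O:3])[OH:1]>>C[C:8](NN[CH2:6][OH:3])=[O:1]`. H8 leaves C8 and goes to C6: C8-H8 breaks and C6-H8 forms. H1 leaves the hydroxyl oxygen and goes to the formyl oxygen: O1-H1 breaks and O3-H1 forms. C8-O1 rises to a double bond, and C6-O3 drops to a single bond. The two nitrogen atoms link C8 and C6 and change no bond.

The forecaster pictured H8 moving as a hydride between the two carbons while H1 moves as a proton between the two oxygens. It reasoned that the two transfers should help one another, since loss of the proton from O1 would make H8 easier to give up and protonation of O3 would make C6 readier to take it. The forecaster thought that a hydride transfer between carbons through a ring would stay costly even with this help, and it guessed the barrier on those grounds. The forecaster judged the acetyl group that forms to be only slightly better off than the formyl group that is used up, so it expected a nearly balanced reaction. From that balance it expected H1 roughly midway between the two oxygens. The forecaster assumed that the proton would trail the hydride a little, so O1-H1 should be the shorter of the two distances. For the same reason of balance the transition state was expected to be central.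

Now the calculation. In the optimised saddle point the reacting atoms form a ring of six atoms, and the structure has a single imaginary frequency of 1267i cm-1. The hydroxyl bond starts with an O1-H1 distance of 0.97 Å at the reactant end of the path, and the saddle point shows an O1-H1 distance of 1.06 Å at the transition state. The forecast of 1.18 Å for O1-H1 is 0.12 Å longer than the calculated value and counts as a hit. On the accepting side the calculation finds an O3-H1 distance of 1.45 Å. The forecast of 1.25 Å for O3-H1 is 0.20 Å shorter than the calculated value. H1 thus stands closer to O1 than the guess of roughly midway between the oxygens had placed it.

For the energies a convention is needed: unless something else is named, an energy here is an electronic energy at ωB97M-V/def2-TZVP on geometries from B3LYP-D3(BJ)/def2-SVP in the gas phase, and a barrier is counted from the minimum at the reactant end of the path. The climb to the saddle point comes out as a barrier of 51.2 kcal/mol in electronic energy above the minimum at the reactant end of the path at ωB97M-V/def2-TZVP//B3LYP-D3(BJ)/def2-SVP in the gas phase. On the height, the blind forecast of 38.0 kcal/mol for the barrier in electronic energy above the minimum at the reactant end of the path at ωB97M-V/def2-TZVP//B3LYP-D3(BJ)/def2-SVP in the gas phase lies 13.2 kcal/mol under the calculated value.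

What remains is how far the bonds have come, and here the bond orders are of Wiberg's kind, in the IAO basis and the charges are IAO charges, at B3LYP-D3(BJ)/def2-SVP. For the two bonds of H8, C8-H8 has made 58% of its change in bond order at the transition state, and C6-H8 has made 54% of its change in bond order. For the two bonds of H1, O1-H1 has made 31% of its change in bond order, and O3-H1 has made 32% of its change in bond order. The four forming and breaking bonds have made 44% of their change in bond order on average. As to the look of the saddle point, the blind forecast that the transition state would be central holds: the transition state is central.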